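Exam question: what does the barrier of this step come to at each of four levels of theory, when every structure stays as one optimisation left it?

The ring of reacting atoms at the saddle point has five members, and the labels in the reaction as drawn name them: `C=C/[CH:9]=[N+:1](/C)[O-:2].C[C:7]#[C:5]c1ccccn1>>C=C[C@H:9]1[N:1](C)[O:2][C:5](c2ccccn2)=[C:7]1C`. Going round, they are C9, N1, O2, C5 and C7. As drawn, from left to right, this step is a 1,3-dipolar cycloaddition of a nitrone to an alkyne.

Read the two sides atom by atom. On the left, C9 carries a vinyl group and a double bond to N1. N1 carries a methyl group and a formal positive charge, and O2 carries a formal negative charge. In the second molecule, a triple bond joins C7, which bears a methyl group, to C5, which bears a pyridine ring through the ring carbon next to the ring nitrogen. Two bonds form, C9-C7 and O2-C5. In the same step, C9-N1 drops to a single bond and C7-C5 drops to a double bond. The product is a ring of five atoms in which no formal charges remain, and the vinyl group stays on C9.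

The saddle point and the minima on both sides were optimised at B3LYP-D3(BJ)/def2-SVP. Each other level is a single point on those structures. Two things are open. By how much does the barrier differ at each other level, and what does it then come to?

Energies are given in electronic energy at B3LYP-D3(BJ)/def2-SVP in the gas phase and a barrier is counted from the separated molecules, unless something else is named.

Start with the shifts. For the level that keeps the basis set of the optimisation, in electronic energy in the gas phase, the change from B3LYP-D3(BJ)/def2-SVP to B3LYP/def2-SVP//B3LYP-D3(BJ)/def2-SVP raises the barrier, counted from the separated molecules, by 9.4 kcal/mol. With the basis set swapped, in electronic energy in the gas phase, the change from B3LYP-D3(BJ)/def2-SVP to B3LYP/6-31G(d)//B3LYP-D3(BJ)/def2-SVP raises the barrier, counted from the separated molecules, by 8.9 kcal/mol (this shift includes the effect of dropping the dispersion correction). For the last of the three, in electronic energy in the gas phase, the change from B3LYP-D3(BJ)/def2-SVP to M06-2X/6-31G(d)//B3LYP-D3(BJ)/def2-SVP raises the barrier, counted from the separated molecules, by 1.6 kcal/mol.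

Now the barriers themselves, in the same order. The starting point is the geometry's own level, with a 10.4 kcal/mol barrier in electronic energy above the separated molecules at B3LYP-D3(BJ)/def2-SVP in the gas phase. The calculation then has a 19.8 kcal/mol barrier in electronic energy above the separated molecules at B3LYP/def2-SVP//B3LYP-D3(BJ)/def2-SVP in the gas phase. Next stands a 19.3 kcal/mol barrier in electronic energy above the separated molecules at B3LYP/6-31G(d)//B3LYP-D3(BJ)/def2-SVP in the gas phase. The last entry is a 12.0 kcal/mol barrier in electronic energy above the separated molecules at M06-2X/6-31G(d)//B3LYP-D3(BJ)/def2-SVP in the gas phase.

What separates the two sides of the drawn step at these levels? The geometry's own level has a reaction energy that comes to -43.8 kcal/mol in electronic energy between the separate, relaxed molecules of the two sides at B3LYP-D3(BJ)/def2-SVP in the gas phase. Keeping the basis set brings a reaction energy that comes to -35.0 kcal/mol in electronic energy between the separate, relaxed molecules of the two sides at B3LYP/def2-SVP//B3LYP-D3(BJ)/def2-SVP in the gas phase. Swapping it brings a reaction energy that comes to -36.1 kcal/mol in electronic energy between the separate, relaxed molecules of the two sides at B3LYP/6-31G(d)//B3LYP-D3(BJ)/def2-SVP in the gas phase. The final level has a reaction energy that comes to -50.7 kcal/mol in electronic energy between the separate, relaxed molecules of the two sides at M06-2X/6-31G(d)//B3LYP-D3(BJ)/def2-SVP in the gas phase. Outside that comparison, ωB97M-V/def2-TZVP, which benchmarks usually find more accurate, gives this step a barrier of 14.9 kcal/mol and a reaction energy of -46.4 kcal/mol on the same geometries.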